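The question is how high the barrier of `C[Si](C)(C)C[N:4]=[N+:7]=[N-:5].C/[CH:1]=[CH:8]\C=O>>C[Si](C)(C)C[N:4]1[N:7]=[N:5][C@H:8](C=O)[C@@H:1]1C` stands, how long the forming bonds N4-C1 and N5-C8 are at the transition state, and what that transition state looks like.

The forecaster pictured the azide as a three-atom unit that should close onto the carbon-carbon double bond of the other molecule in a single transition state. As drawn, from left to right, this step is a 1,3-dipolar cycloaddition of an azide to an alkene. Partner A is `C[Si](C)(C)C[N:4]=[N+:7]=[N-:5]`, which bears N4, N5 and N7, and partner B is `C/[CH:1]=[CH:8]\C=O`, which bears C1 and C8. Read off the drawing, N4 carries the trimethylsilylmethyl group, N5 is the terminal nitrogen of the azide, and N7 stands between them. C1 carries a methyl group and C8 carries the aldehyde group. The new bonds are N4-C1 and N5-C8. The drawn product holds a five-membered ring of three nitrogens and two carbons.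

The forecaster argued that the aldehyde on C8 should make the alkene electron-poor and lower the barrier compared with an unactivated alkene. It expected the s-cis carbonyl to stay conjugated with the forming ring and to lend stabilization at the transition state. The methyl group on C1 would be a mild hindrance where that carbon meets N4, which carries the large silicon-bearing group. The forecaster judged the substituted nitrogen to be the less reactive end of the azide, though toward an electron-poor alkene it is probably the more reactive one. The terminal nitrogen N5 was mistaken for the more nucleophilic end, which in an azide is the substituted nitrogen, and was expected to reach C8 first. The forecaster concluded that N5-C8 should be the shorter of the two forming bonds and that N4-C1 should be the longer one. Having mistaken the nucleophilic end, it reasoned that joining the terminal nitrogen to the aldehyde-bearing carbon should suit the orbital polarization of the alkene poorly, though this is in fact the matched orientation, with N4 meeting the electrophilic C1. On the forecaster's premise, the barrier would then sit above that of the opposite orientation. The forecaster expected both forming bonds to be still long at the transition state. It pictured the alkene as only partly pyramidalized and the azide as only partly bent. It concluded that the transition state should be central.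

Now the energetics. Here the level is ωB97M-V/def2-TZVP//B3LYP-D3(BJ)/def2-SVP in the gas phase, energies are told in electronic energy with zero-point energy and a barrier is measured from the separated molecules, save where something else is named. The path has a single stage. The calculation gives a 16.7 kcal/mol barrier above the separated molecules, in electronic energy with zero-point energy at ωB97M-V/def2-TZVP//B3LYP-D3(BJ)/def2-SVP in the gas phase. The blind forecast of 20.5 kcal/mol for the barrier in electronic energy with zero-point energy above the separated molecules at ωB97M-V/def2-TZVP//B3LYP-D3(BJ)/def2-SVP in the gas phase came out 3.8 kcal/mol too high. For the whole step, the computed balance is a reaction energy that comes to -26.7 kcal/mol between the separate, relaxed molecules of the two sides, in electronic energy with zero-point energy at ωB97M-V/def2-TZVP//B3LYP-D3(BJ)/def2-SVP in the gas phase.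

The frontier orbitals of the two molecules come next. Partner A offers the HOMO of partner A at -6.5 eV at B3LYP-D3(BJ)/def2-SVP and the LUMO of partner A at -0.6 eV at B3LYP-D3(BJ)/def2-SVP. Partner B offers the HOMO of partner B at -6.9 eV at B3LYP-D3(BJ)/def2-SVP and the LUMO of partner B at -1.9 eV at B3LYP-D3(BJ)/def2-SVP. The gap from the HOMO of partner A to the LUMO of partner B at B3LYP-D3(BJ)/def2-SVP, 4.6 eV, is smaller than the gap from the HOMO of partner B to the LUMO of partner A at B3LYP-D3(BJ)/def2-SVP, 6.3 eV.

The geometry of the saddle point is the next matter. Its shape is s-cis: the oxygen of the carbonyl group on C8 lies on the same side of its bond to C8 as the double bond C1-C8. The optimised structure has N4-C1 at 2.02 Å at the transition state. The forecast of 2.28 Å for N4-C1 came out 0.26 Å too long. At the terminal nitrogen, the same structure shows N5-C8 at 2.24 Å. The forecast of 2.10 Å for N5-C8 came out 0.14 Å too short, which counts as a hit. But the guess that N5-C8 would be the shorter of the two forming bonds does not hold. The closed ring has N4-C1 at 1.47 Å at the product end of the path and N5-C8 at 1.50 Å.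

Lengths alone leave open how far the electrons have moved. By bond order is meant the Wiberg bond order in the IAO basis, by charge the IAO charge, at B3LYP-D3(BJ)/def2-SVP. In these terms the two new bonds carry a bond order of 0.41 for N4-C1 at the transition state and a bond order of 0.31 for N5-C8. The bonds of the starting molecules show a bond order of 1.44 for N4-N7, a bond order of 2.08 for N7-N5 and a bond order of 1.41 for C1-C8. N4-C1 has made 43% of its change in bond order, and N5-C8 has made 32% of its change in bond order. On average the two forming bonds stand at 38% of their change in bond order. The blind forecast that the transition state would be central does not hold: the transition state is early.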